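Let us begin with what is drawn on each atom of this reaction: `C[C:5](=[CH2:1])[CH-:3][N+:9]#[C:7]c1cccc([N+](=O)[O-])c1>>C[C:5]1=[CH:3][N:9]=[C:7](c2cccc([N+](=O)[O-])c2)[CH2:1]1`. As drawn, from left to right, this step is a 1,5-electrocyclisation of a C-vinyl nitrile ylide. What do you find at the two atoms that meet? C7 carries a phenyl ring, and that ring has a nitro group in the meta position relative to C7. C1 is a methylene end with two hydrogens. Now read along the chain from C1. C5 is joined to C1 by a double bond and carries a methyl group. C5 is joined by a single bond to C3, a carbon with one hydrogen and a formal negative charge. C3 is bonded to N9, which has the formal positive charge, and N9 is joined to C7 by a triple bond. Which bonds change? One new bond is drawn: C7-C1 forms, and it joins the two ends of the chain. C5-C1 drops to a single bond. C3-C5 rises to a double bond. C7-N9, drawn triple in the reactant, is drawn double in the product. And what is new in the product? It is a neutral five-membered ring of four carbons and one nitrogen. The formal charges on C3 and N9 are gone, and C1 now bears the new bond to C7 alongside its two hydrogens. Counted from the reactant at its lowest located minimum: electronic energies, gas phase, geometries from B3LYP-D3(BJ)/def2-SVP throughout. 12.7 kcal/mol at B3LYP/def2-SVP, 11.2 kcal/mol at B3LYP-D3(BJ)/def2-SVP: this step's barrier moves by -1.5 kcal/mol between the two. Among the 73 steps of its class computed alike the median move is -0.8 kcal/mol; between -1.5 kcal/mol and -0.2 kcal/mol lie eight of ten: this step lies at the lower edge of that span. The barrier at B3LYP-D3(BJ)/def2-SVP of a next step computed alike is estimated by its barrier at B3LYP/def2-SVP with the class's median added, give or take 0.7 kcal/mol: of the steps counted, eight of ten or more bear that out. This step's own two misses: 1.5 kcal/mol with nothing added, 0.7 kcal/mol with the median added (11.9 kcal/mol against 11.2 kcal/mol); the second is within the allowance. This step is itself among the 73 steps counted.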